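In `CC(=O)O[C@@H:5]1[CH:4]=[C:2](C(F)(F)F)[O:8]1>>CC(=O)O/[CH:5]=[CH:4]/[C:2](C(F)(F)F)=[O:8]`, an acetoxy group sits on C5, joined through its ester oxygen, and C5 carries one hydrogen as well; it is the saturated carbon of the ring and a stereocentre. A trifluoromethyl group sits on C2, which is bonded to the ring oxygen O8 and doubly bonded to C4. C4 bears a single hydrogen and no other substituent. O8 links C2 to C5 and closes the ring. The reactant is a four-membered ring of one oxygen and three carbons, with one carbon-carbon double bond in it and both substituents on the carbons that flank the oxygen. The one bond drawn as breaking is O8-C5, and with it the ring opens. C2-C4 drops to a single bond, C4-C5 rises to a double bond and O8-C2 rises to a double bond. The product is an open chain, a ketone at C2 and an enol ester at C5: O8 is now the carbonyl oxygen of C2, and C4 and C5 each bear one hydrogen on the new double bond, drawn in the (E) form, with the stereocentre gone.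

The numbers of 54 reactions of our own computing, each, as drawn, a four-electron ring opening of a 2H-oxete, stand together on a card (a summary in numbers, counted over reactions of one class) of this reaction's class; they all start from a 2H-oxete with a group at position 2, the saturated carbon, a 3-methyl or 4-methyl-2H-oxete with a group at position 2, a 2-methyl-2H-oxete with a group at position 3 or 4, or a 2H-oxete with a trifluoromethyl group at position 4 and a group at position 2; where a reaction has more than one path, the card counts the one that forms the new stereogenic double bond in the (E) form. All energies here are electronic, at ωB97M-V/def2-TZVP//B3LYP-D3(BJ)/def2-SVP in the gas phase, and a barrier is measured from the minimum at the reactant end of the path. The card's barriers: median 21.2 kcal/mol; eight in ten from 15.2 kcal/mol to 27.5 kcal/mol. With each member left out in turn, the median of the others misses its barrier by 3.9 kcal/mol on the mean and comes within two kcal/mol for 31% of them. The card's estimate for this reaction, made without it, comes to 21.3 kcal/mol. The calculation on this reaction itself puts the barrier at 17.4 kcal/mol. Held against the range that eight in ten of the card's barriers fill, this barrier lies inside it. The estimate stands 3.9 kcal/mol too high, which is about as large as the 3.9 kcal/mol that the card errs by on the mean. At the saddle point, eight of ten of the card's reactions show O8-C5 at 1.96 Å to 2.01 Å; estimate 1.98 Å, calculation 1.97 Å.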